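Note to self, the step under study: `c1(OC)ccccc1CNc1c([c:5]([Cl:9])ncn1)/C=N\OC.C[S-:8]>>n1cn[c:5](c(/C=N\OC)c1NCc1ccccc1OC)[S:8]C.[Cl-:9]`. The forecaster thought first of the two ring nitrogens and judged that they would carry negative charge well. The forecaster concluded that the ring should be a good acceptor for sulfur S8 at C5. The oxime ether should add some further withdrawal, and the benzylamino group should push density in and make the ring somewhat less electrophilic.

For the lengths, the forecaster reasoned that chloride should be a more stable anion than the thiolate and that a strong carbon-sulfur bond should be gained, so the step should release energy clearly. That should favour a fairly early transition state. The forecaster expected C5-Cl9 to be moderately stretched there and C5-S8 to be somewhat longer than the final bond.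

For the barrier, the forecaster pictured the thiolate stabilised by a weak contact with the amine hydrogen and by contacts with ring and benzyl hydrogens. The forecaster reasoned that the thiolate must give up much of this to reach C5. The barrier should therefore include that loss as well as the loss of the ring's aromatic character. The forecaster also mistook the soft thiolate for a delocalised anion, and so for only a moderate nucleophile, though methanethiolate's charge is localised on sulfur.

The step is an attack by an anionic nucleophile at a halogen-bearing aromatic carbon.

OrbMol v2 (a neural network potential) provided energies and structures. Energies are gas-phase electronic energy, measured from the partners' complex.

The energy balance of the step comes to a reaction energy of -32.2 kcal/mol, between the minima at either end, the products lying together as one complex. For the climb, the calculation arrives at an 8.1 kcal/mol barrier. The blind forecast of 13.0 kcal/mol for the barrier was 4.9 kcal/mol too high. The start is one located arrangement of the partners, in one conformer, which need not be the lowest.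

Now the saddle point itself. Wiberg bond orders and charges were computed with GFN2-xTB. On charge, the methanethiolate has given up electron density at the transition state, and the substrate has taken up electron density at the transition state. How far have the two bonds changed in this picture? The optimised structure shows C5-S8 with a bond order of 0.33 in the transition structure. Beside it stands C5-Cl9 with a bond order of 0.92.

Next, the new bond in two pictures. The product has C5-S8 measuring 1.76 Å at the product end, and the saddle point has C5-S8 of length 2.53 Å in the transition state. The forecast of 2.20 Å for C5-S8 came out 0.33 Å too short.

Last, the bond to chlorine. The reactant has C5-Cl9 measuring 1.73 Å at the reactant end of the path, and the saddle point has a C5-Cl9 distance of 1.78 Å in the transition structure. The guess of 1.95 Å for C5-Cl9 was 0.17 Å too long. The potential was built to copy ωB97M-V/def2-TZVPD. A fit to DFT on steps of this kind lowered the energy of the saddle point by three tenths of a kcal/mol.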